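`[Pd:4](<-[P:6](c1ccccc1)(c1ccccc1)c1ccccc1)([CH2:2][CH2:3]c1c(cccc1)COc1cc2c(cc1)OCCNC2=O)[Cl:1]`

Both sides of this step keep P6 with its phenyl rings, Cl1, and the aryl ring on C3 with its ether arm out to the fused lactam. Your question was what barrier this step has, and the drawing is the place to start: `[Pd:4](<-[P:6](c1ccccc1)(c1ccccc1)c1ccccc1)([CH2:2][CH2:3]c1c(cccc1)COc1cc2c(cc1)OCCNC2=O)[Cl:1]>>[PdH:4]<-1(<-[CH2:2]=[CH:3]1c1ccccc1COc1ccc2OCCNC(c2c1)=O)([Cl:1])<-[P:6](c1ccccc1)(c1ccccc1)c1ccccc1` The step is a beta-hydride elimination at palladium. At the start Pd4 bears triphenylphosphine and chloride. As drawn, Pd4-H3 forms, and C3-H3 breaks; C3 joins Pd4 as part of the bound alkene. Both energies and geometries were computed with a neural network potential, OrbMol v2. At the start H3 and C3 are held by Pd4 in an agostic contact, which the drawing leaves out. At the start C2 stands across Pd4 from P6, at the end the former H3 from Cl1, and no rearranged form was computed.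

A forecaster went first, and it saw the drawing, the kind of step and a note on the starting form, and no number. It took the start as already primed, an agostic alkyl with the carbon-hydrogen bond stretched and the open site at the metal filled, and it reasoned that only a slide of H3 onto Pd4 remained, which pointed to a small barrier. It judged C2 opposite P6 a strained arrangement of two strong donors on one axis, which raised the start, and it saw H3 sitting roughly opposite the weak donor Cl1, which suited a forming hydride. It thought the aryl group on C3 helped the developing double bond by conjugation, and it treated the tether and the distant lactam as spectators. For the end it weighed the strong metal-hydrogen bond and the conjugated alkene against the lost bonds, and with a moderately held alkene opposite phosphine and no relief from dissociation it took the step as slightly uphill. From that it placed the saddle point fairly late, with Pd4-H3 almost a finished bond and C3-H3 well stretched.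

The calculation followed the same atoms along the path, so follow the hydrogen first. C3-H3 is 1.21 Å at the outset and 1.65 Å at the top. On C3-H3 at the saddle the forecaster gave 1.50 Å, which is 0.15 Å too short. At the top Pd4-H3 is 1.56 Å, at the finish 1.53 Å. The guess for Pd4-H3 in the transition state, 1.60 Å, ended up 0.04 Å too long. Next come the carbons of the future alkene. At the outset Pd4-C3 is 2.30 Å, at the top 2.26 Å. Pd4-C2 measures 2.12 Å at the top, against 2.01 Å at the outset and 2.29 Å at the finish. C2-C3 reads 1.41 Å at the top, against 1.49 Å at the outset and 1.36 Å at the finish. Then look at the two ligands. Pd4-P6 is 2.38 Å at the outset, 2.31 Å at the top and 2.25 Å at the finish. Pd4-Cl1 moves from 2.32 Å at the outset to 2.37 Å at the top and to 2.41 Å at the finish.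

Now the energies, the part you asked about. OrbMol v2 approximates ωB97M-V/def2-TZVPD; a small network trained at that level on similar steps corrected its electronic energies. The electronic energies include no zero-point energy, while a hydrogen moves in this step. Barriers start from the starting form, as gas-phase electronic energy. The path crosses a saddle point 1.9 kcal/mol above the start. A single initial conformer underlies the barrier. The guess for the barrier, 5.0 kcal/mol, came out 3.1 kcal/mol too high. The end lies 2.6 kcal/mol below the start. For the end minus the start the forecast was 2.5 kcal/mol, 5.1 kcal/mol too high. One barrier of the step, forward or back, is near the error of the method.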